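`CC(=O)c1ccc([SiH2:3][C:1](C)=[O:9])cc1`

Si3-O9 is the bond to make and Si3-C1 the bond to break in `CC(=O)c1ccc([SiH2:3][C:1](C)=[O:9])cc1>>CC(=O)c1ccc([SiH2:3][O:9][C:1]C)cc1`.

The step drawn here, read from left to right, is a 1,2-shift of silicon from carbon to oxygen in an acylsilane.

What does the left side hold? A benzene ring carries two groups para to each other. One is an acetyl group. The other is the silyl group: Si3 bears two hydrogens, a ring carbon and C1. C1 is a carbonyl carbon, joined to Si3, to a methyl group and, by a double bond, to O9.

What does the right side hold? The chain from the ring runs through Si3 and O9 to C1. O9 bridges Si3 and C1, and C1-O9 drops to a single bond.

What is left at C1? It has two bonds, one to O9 and one to the methyl group, and it is drawn as a carbene carbon.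

What of formal charges? Both molecules are drawn neutral.

Every barrier here is an electronic energy at B3LYP-D3(BJ)/def2-SVP; the structures are the gas-phase ones throughout, and a solvent model is laid on them in single-point calculations; a barrier is counted from the reactant at its lowest located minimum.

For this step the calculation gives a barrier of 35.0 kcal/mol in the gas phase and of 36.0 kcal/mol in a conductor-like polarizable continuum model of acetonitrile; the shift with the change of medium is +1.0 kcal/mol.

Looking at all 105 counted steps of this class, the median of the shifts is +1.0 kcal/mol, and +0.2 kcal/mol to +1.7 kcal/mol is the span of eight in ten; this step, itself counted, lies within that span.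

Should a further step of the class come up, add 1.0 kcal/mol to the value in the gas phase, and the result estimates that step's barrier in the conductor-like model of acetonitrile, in most cases within 0.8 kcal/mol (so far does the span reach from its median); no error of a continuum model is in that margin, only the spread of the shift; with 0.8 kcal/mol of margin on 1.0 kcal/mol, eight cases of ten share the sign of the shift, while its size runs from +0.2 kcal/mol to +1.7 kcal/mol.

For the step at hand, 35.0 kcal/mol plus 1.0 kcal/mol gives 36.0 kcal/mol, the very value computed in the conductor-like model of acetonitrile, to the tenth; without the 1.0 kcal/mol of the rule the gap is 1.0 kcal/mol.

How often such an estimate holds was counted on some computed cases of the class; for further cases it may hold less often.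

This step's gas-phase barrier is better taken from ωB97M-V/def2-TZVP, which on the same geometries gives 27.2 kcal/mol.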